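A methyl group sits on each of the two reacting carbons in `C[C:8](=[N:2]/N)/[N:1]=[C:9](\C)N>>C[C:8]1=[N:1][C:9](C)(N)[N:2]1N`. What is called its class here: steps of two public data sets, computed anew, whose bonds form, break and change in order between the same elements and in the same pattern as this one's.

What else stands at the reacting atoms? C8 carries N1 and N2 beside its methyl group, and its double bond goes to N2. C9 carries N1 and an amino group beside its methyl group, and its double bond goes to N1. N2 bears an amino group of its own, attached through a nitrogen-nitrogen single bond. The neighbours of N1 are C8 and C9, and it bears no other group.

How is the reactant built? It is a neutral open chain with N2, C8, N1 and C9 in a row. The row holds two carbon-nitrogen double bonds, with the single bond C8-N1 between them. An amino group stands at each end of the row, one on N2 and one on C9. These two end atoms, N2 and C9, are not yet bonded to each other.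

Which bonds change? One bond forms: the new bond C9-N2 joins the two ends of the row. C9-N1 drops to a single bond. C8-N1 rises to a double bond. C8-N2 drops to a single bond. No bond breaks, and no hydrogen atom changes its place.

What is new in the product? A ring closes through C8, N1, C9 and N2, and it holds the one double bond of the molecule, C8-N1. C9 now bears four single bonds, and N2 bears three.

On geometries from B3LYP-D3(BJ)/def2-SVP throughout: electronic energies in the gas phase, with barriers from the minimum at the reactant end of the path. This step's barrier reads 57.9 kcal/mol at B3LYP/def2-SVP and 57.8 kcal/mol at B3LYP-D3(BJ)/def2-SVP, a move by -0.1 kcal/mol. The 33 steps of its class computed alike show -0.2 kcal/mol in the median for that change, eight of ten between -0.5 kcal/mol and +0.1 kcal/mol: this step lies inside that span. A small median move, -0.2 kcal/mol: what counts on a next step of this class computed alike is the allowance, 0.3 kcal/mol around the barrier at B3LYP/def2-SVP with the median added: it held in eight of ten or more of these steps. For this step the sum is 57.7 kcal/mol and the barrier at B3LYP-D3(BJ)/def2-SVP 57.8 kcal/mol: 0.1 kcal/mol apart, within the allowance; with nothing added the two barriers lie 0.1 kcal/mol apart; this step is itself among the 33 steps counted.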